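At the reactant end of the path every bond still stands as drawn in the one starting molecule, and the step under discussion is written `CO[C@H:5]1[C:2](=O)[CH:7]=[C:1]1C1CCCC1>>CO/[CH:5]=[C:1](/C1CCCC1)[CH:7]=[C:2]=O`. The step drawn here, read from left to right, is an electrocyclic ring opening of a cyclobutenone to a vinylketene.

The reactant holds a single four-membered ring of carbon atoms, and a cyclopentyl ring hangs from it as a substituent. The four-membered ring contains a ketone carbonyl group and one carbon-carbon double bond, and its remaining position is a saturated carbon. Read around the ring from the carbonyl carbon, the atoms are C2, C7, C1 and C5, and C5 is bonded back to C2. C2 carries its carbonyl oxygen and nothing else outside the ring. C7 bears one hydrogen and is doubly bonded to C1. C1 bears the cyclopentyl group and is singly bonded to C5. C5 bears the methoxy group and one hydrogen, and it is the stereocentre of the reactant, drawn with a defined configuration. The bond that is to go therefore joins the carbon bearing the methoxy group to the carbonyl carbon.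

Between the two ends of the path, one bond breaks: C2-C5 breaks, and the four-membered ring opens. The list holds no new bond between atoms that were unconnected in the reactant. The other three changes are changes of order among ring bonds that survive. C2-C7 rises to a double bond. C1-C5 rises to a double bond. C7-C1 drops to a single bond.

The product is an open chain that runs from C5 through C1 and C7 to C2 and ends at the oxygen. C2 is now the central carbon of the ketene unit, doubly bonded to both C7 and its oxygen. The methoxy group stays on C5, which keeps its hydrogen and is a stereocentre in the reactant alone. The cyclopentyl group stays on C1. As drawn, the product has the methoxy group and C7 on the same side of C1-C5, with the cyclopentyl group on the opposite side.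

A bond's progress is the share made of its change in Wiberg bond order from end to end of the path; the energies, electronic, in the gas phase, at B3LYP-D3(BJ)/def2-SVP, count from the minimum at the reactant end of the path. The barrier comes to 33.9 kcal/mol, the reaction energy to -7.2 kcal/mol. The saddle point in numbers: C2-C5 2.12 Å (bond order 0.40). The breaking bond has come 59% of its way at the saddle point; the 632 steps of its class computed alike show a median of 59%, eight of ten between 56% and 63%: this step lies inside that span. These steps split at their median reaction energy, -1.5 kcal/mol: the half with the lower reaction energies has its saddle points at a median of 58%, the other half at 60%: in this class the bonds have come less far at the saddle points of the steps with the lower reaction energies; this step is of the half with the lower reaction energies. Three classes computed alike, in the order of their median reaction energies, each with that median and with the median of how far the bonds have come at its saddle points: a 1,3-dipolar cycloaddition of a nitrile imine to an alkyne, 149 steps: -107.9 kcal/mol, 15%; a propargyl Claisen-type [3,3]-sigmatropic rearrangement to an allene, 120 steps: -24.9 kcal/mol, 38%; this step's class, 632 steps: -1.5 kcal/mol, 59%. Eight of ten or more of the steps of this step's class keep within 4 points of its median; allow for as much on a next step of the class; less far the lower that next step's reaction energy.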